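You asked: what happens to the barrier of this cycloaddition when the methyl group on the azide is replaced by a vinyl group?

Start with what is drawn. The vinyl member is `C=C[N:8]=[N+:4]=[N-:3].Fc1cccc([C:7]#[CH:2])c1>>C=C[n:8]1[n:4][n:3][cH:2][c:7]1-c1cccc(F)c1`. The methyl member has `C[N:8]=[N+:4]=[N-:3]` in place of `C=C[N:8]=[N+:4]=[N-:3]`, and its partner is again the alkyne `[CH:2]#[C:7]c1cccc(F)c1`. The varied group sits on N8, and N8 is itself a reacting atom. Two new bonds form in the step: N8-C7 runs to the alkyne carbon that bears the fluoroaryl ring, and N3-C2 runs from the terminal nitrogen to the terminal alkyne carbon. The product carries a ring of five atoms: N8, N4, N3, C2 and C7.

From these structures alone, the forecaster reasoned that the vinyl group was conjugated with the azide through N8. It reasoned that the double bond would delocalise the positive character developing on N8 better than a methyl group could. The forecaster concluded that this conjugation would dominate. It expected the vinyl member to have the lower barrier, and it guessed a size for the gap.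

Unless something else is named, barriers are counted from the separated molecules and given in electronic energy, in the gas phase, at ωB97M-V/def2-TZVP//B3LYP-D3(BJ)/def2-SVP. The blind forecast that the vinyl member would have the lower barrier does not hold: the barrier in electronic energy above the separated molecules at ωB97M-V/def2-TZVP//B3LYP-D3(BJ)/def2-SVP in the gas phase for the methyl member, 18.8 kcal/mol, is lower than that for the vinyl member, 19.9 kcal/mol. In the calculation, the barrier in electronic energy above the separated molecules at ωB97M-V/def2-TZVP//B3LYP-D3(BJ)/def2-SVP in the gas phase of the vinyl member lies 1.1 kcal/mol above that of the methyl member. On the size of the gap, the blind forecast of 2.0 kcal/mol for the gap by which the vinyl member would lie below the other, both barriers taken in electronic energy above the separated molecules at ωB97M-V/def2-TZVP//B3LYP-D3(BJ)/def2-SVP in the gas phase, came out 3.1 kcal/mol too large.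

Now look at each transition state. By bond order is meant the Wiberg bond order in the IAO basis, by charge the IAO charge, at B3LYP-D3(BJ)/def2-SVP. The transition state is early in both members. Begin at N8, the atom that carries the changed group, and at the bond N8-C7. For the methyl member, N3-C2 and N8-C7 are about equally far along at the transition state of the methyl member. Across the pair, the two members are about the same in the mean share of their change in bond order that the two forming bonds have made, the charge on C7, the charge on C2 and the synchronicity, all at the transition state.

What of the charges on the nitrogen atoms at the two ends of the azide? At N8 the calculation shows N8 with a charge of -0.20 e at the transition state of the methyl member beside N8 with a charge of -0.18 e at the transition state of the vinyl member. The other forming bond is N3-C2, at the terminal nitrogen. There, the charge on N3 at the transition state of the vinyl member, -0.13 e, is more positive than that at the transition state of the methyl member, -0.16 e.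

Next, the end of the step, where the ring stands complete: the reaction energy in electronic energy between the separate, relaxed molecules of the two sides at ωB97M-V/def2-TZVP//B3LYP-D3(BJ)/def2-SVP in the gas phase for the vinyl member, -70.8 kcal/mol, is higher than that for the methyl member, -74.5 kcal/mol.

Now a second pair of barriers, from the method that gave the geometries: the barrier in electronic energy above the separated molecules at B3LYP-D3(BJ)/def2-SVP in the gas phase for the methyl member, 13.3 kcal/mol, and that for the vinyl member, 13.5 kcal/mol, are about the same.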